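Two bonds at silicon are at issue in `C[SiH:9](C)[C:3](c1cc(F)cc(F)c1)=[O:1]>>C[SiH:9](C)[O:1][C:3]c1cc(F)cc(F)c1`. Si9-O1 forms. Si9-C3 breaks. The step drawn here, read from left to right, is a 1,2-shift of silicon from carbon to oxygen in an acylsilane. In the reactant, C3 is a carbonyl carbon: it is double-bonded to O1 and carries two further substituents, the dimethylsilyl group through Si9 and an aromatic ring. That ring is a six-membered benzene ring with two fluorine atoms, each meta to the ring carbon attached to C3, and with three ring hydrogens. Si9 has four neighbours in the reactant: C3, two methyl groups and one hydrogen. O1 is terminal, bonded to C3 alone, and no atom carries a formal charge. In the product, O1 bears Si9 and C3, and C3-O1 drops to a single bond. C3 now bears O1 and the aromatic ring and nothing else: a carbene carbon, neutral as drawn. Geometries from B3LYP-D3(BJ)/def2-SVP; on them electronic energies in the gas phase, barriers from the reactant at its lowest located minimum. The barrier of this step: 35.0 kcal/mol at B3LYP/def2-SVP; 36.8 kcal/mol at B3LYP-D3(BJ)/def2-SVP; the move, +1.8 kcal/mol. The class's own record, 87 steps computed alike: a median move of +1.4 kcal/mol, eight of ten from +0.6 kcal/mol to +2.0 kcal/mol: this step lies inside that span. For a next step computed alike expect the barrier at B3LYP-D3(BJ)/def2-SVP within 0.8 kcal/mol of its barrier at B3LYP/def2-SVP plus the class's median: it held in eight of ten or more of these steps. 1.8 kcal/mol is this step's miss with nothing added, 0.4 kcal/mol its miss with the median added (35.0 kcal/mol gives 36.4 kcal/mol, against 36.8 kcal/mol at B3LYP-D3(BJ)/def2-SVP); the second is within the allowance. None of the 87 steps counted is this step.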